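Which nitrogen of the azide ends up on the carbon that carries the ethoxy group? Begin with the two molecules, the azide `COC[N:3]=[N+:7]=[N-:8]` and the alkene `CCO[C:5](C)=[CH2:2]`. Read the labels with me. In the azide, N3 bears the methoxymethyl group, N7 is the central nitrogen and N8 is the terminal one. In the alkene, C5 carries the ethoxy group and the methyl group, and C2 is the methylene end.

What has to happen? The two ends of the azide must bond to the two ends of the alkene double bond, and there are two ways to pair them. On one path, drawn as `COC[N:3]=[N+:7]=[N-:8].CCO[C:5](C)=[CH2:2]>>CCO[C@:5]1(C)[N:3](COC)[N:7]=[N:8][CH2:2]1`, N3-C5 forms and N8-C2 forms. The substituted carbon meets the substituted nitrogen here, and the product is `CCO[C@@]1(C)CN=NN1COC`. On the other path, drawn as `COC[N:3]=[N+:7]=[N-:8].CCO[C:5](C)=[CH2:2]>>CCO[C@@:5]1(C)[N:8]=[N:7][N:3](COC)[CH2:2]1`, N3-C2 forms and N8-C5 forms. Now the substituted carbon meets the terminal nitrogen, and the product is `CCO[C@]1(C)CN(COC)N=N1`.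

Walk around those two rings atom by atom. Each product is a ring of five atoms, two carbons and three nitrogens. In the one, the methoxymethyl group stands on the ring nitrogen next to C5; in the other, it stands on the ring nitrogen next to C2. Nothing leaves: every atom of both molecules stays in the product. On both paths C5-C2 drops to a single bond and N3-N7 drops to a single bond. What differs is the pairing.

That leaves you with two open questions. How high is the barrier on each path? And what sets the two transition states apart?

Start with the path that joins N3 to C5. The reacting atoms form a ring of five atoms at its saddle point. The optimised structure has lengths of 2.30 Å for N3-C5 and 2.01 Å for N8-C2 at the transition state of the substituted carbon at substituted nitrogen path. Now turn to the path that joins N8 to C5. Again the reacting atoms form a ring of five atoms at the saddle point. Here the optimised structure shows lengths of 2.12 Å for N3-C2 and 2.18 Å for N8-C5 at the transition state of the substituted carbon at terminal nitrogen path.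

How high do these two saddle points stand? Fix the convention for the energies here: unless the sentence names something else, read every energy as electronic energy at ωB97M-V/def2-TZVP on geometries from B3LYP-D3(BJ)/def2-SVP in the gas phase and every barrier as measured from the separated molecules. Set the two paths side by side, and going from the substituted carbon at terminal nitrogen path to the substituted carbon at substituted nitrogen path lowers the barrier in electronic energy above the separated molecules at ωB97M-V/def2-TZVP//B3LYP-D3(BJ)/def2-SVP in the gas phase by 5.4 kcal/mol, from 27.8 kcal/mol to 22.4 kcal/mol. Where does that leave the fork? The substituted carbon at substituted nitrogen path is favoured over the substituted carbon at terminal nitrogen path, of the paths computed.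

Now the second question, taken one step at a time. How much of their change have the new bonds made at each saddle point? You need a measure for that, and here it is: bond orders are Wiberg bond orders in the IAO basis, at B3LYP-D3(BJ)/def2-SVP. Measured this way, the mean share of their change in bond order that the two forming bonds have made at the transition state of the substituted carbon at terminal nitrogen path, 35%, and that at the transition state of the substituted carbon at substituted nitrogen path, 35%, are about the same.

Do the two new bonds keep pace with each other on each path? The synchronicity at the transition state of the substituted carbon at terminal nitrogen path, 0.98, is larger than that at the transition state of the substituted carbon at substituted nitrogen path, 0.70. And which bond has come further on the path that joins N3 to C5? At the transition state of the substituted carbon at substituted nitrogen path, N8-C2 is further along than N3-C5.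

Where do the saddle points sit between the molecules you started with and the rings you end with? The transition state is early in both paths.

What about the two rings themselves? The reaction energy in electronic energy between the separate, relaxed molecules of the two sides at ωB97M-V/def2-TZVP//B3LYP-D3(BJ)/def2-SVP in the gas phase on the substituted carbon at terminal nitrogen path, -30.2 kcal/mol, is higher than that on the substituted carbon at substituted nitrogen path, -32.2 kcal/mol.

Finally, compare this pair of barriers: the barrier in electronic energy above the separated molecules at B3LYP-D3(BJ)/def2-SVP in the gas phase on the substituted carbon at terminal nitrogen path, 19.5 kcal/mol, is higher than that on the substituted carbon at substituted nitrogen path, 13.8 kcal/mol.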